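What happens, bond by bond, when the allyl group of this ether moves onto the ring?

Good question; let us read the drawing slowly, left to right: `Fc1ccc(-[c:6]2[cH:8]cc[c:4]([O:5][CH2:10][CH:11]=[CH2:7])[cH:2]2)cc1>>Fc1ccc([C:6]2=[CH:8]C=C[C:4](=[O:5])[C@@H:2]2[CH2:7][CH:11]=[CH2:10])cc1`. On the left, O5 sits on the ring carbon C4 and carries the allyl chain, which runs from C10 through C11 to the terminal methylene C7. Next to C4 in the ring stands C2, which bears a hydrogen. The neighbour of C2 on its other side is C6, and C6 bears the fluorophenyl group. C8, with its hydrogen, is the ring neighbour of C6 on the side away from C2. On the right, C2 holds its hydrogen and the allyl chain, now attached through C7, O5 is a carbonyl oxygen on C4, and C10 is the terminal methylene.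

As drawn, from left to right, this step is a Claisen-type [3,3]-sigmatropic rearrangement of an allyl vinyl or allyl aryl ether, sulfide or amine.

Now count what the drawing asks of the bonds. C2-C7 forms and O5-C10 breaks. C4-O5 rises to a double bond, and so does C10-C11, and C11-C7 drops to a single bond. In the ring, C8-C6 rises to a double bond, and C2-C4 and C6-C2 drop to single bonds. Six atoms, C2, C4, O5, C10, C11 and C7, make up the ring at the transition state, and its shape is a chair.

The drawing says which bonds change; for how the change runs along the path we turn to the calculation. What follows is electronic energy at B3LYP-D3(BJ)/def2-SVP in the gas phase wherever nothing else is named, with each barrier counted from the minimum at the reactant end of the path. The bond orders are of Wiberg's kind, in the IAO basis.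

Look at C2-C7 and O5-C10: 25% into the stretch of the path in which the bonds change, the electronic energy at B3LYP-D3(BJ)/def2-SVP in the gas phase stands at 24.7 kcal/mol above the minimum at the reactant end of the path; C2-C7 is 2.45 Å long (bond order 0.12), O5-C10 is 1.77 Å long (0.67).

Where does the transition state lie? The transition state comes at 54% of the stretch of the path in which the bonds change. The two forming and breaking bonds have made 54% of their change in bond order at the transition state, on average: by that measure (under 40% early, over 60% late) it is central; where it lies on the way, in per cent of the stretch, is another measure.

How high is that saddle point? The calculation gives a barrier of 32.7 kcal/mol in electronic energy above the minimum at the reactant end of the path at B3LYP-D3(BJ)/def2-SVP in the gas phase. Beside it stands a barrier of 38.7 kcal/mol in electronic energy above the minimum at the reactant end of the path at ωB97M-V/def2-TZVP//B3LYP-D3(BJ)/def2-SVP in the gas phase.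

Do O5-C10 and C2-C7 change together or one after the other? Along the path O5-C10 changes before C2-C7. O5-C10 reaches half of its change at 40% of the stretch of the path in which the bonds change, and C2-C7 reaches half of its change at 61% of that stretch. At the transition state, O5-C10 is further along than C2-C7. The path has a single stage.

Now return to C2-C7 and O5-C10: 97% into the stretch of the path in which the bonds change, the electronic energy at B3LYP-D3(BJ)/def2-SVP in the gas phase stands at 18.2 kcal/mol above the minimum at the reactant end of the path; C2-C7 is 1.66 Å long (bond order 0.86), O5-C10 is 2.48 Å long (0.04). Mind that the point at 97% of that stretch is not the path's end: its energy stands 8.0 kcal/mol above the minimum at the product end of the path. The step carries a 10.2 kcal/mol reaction energy in electronic energy between the minima at the two ends of the path at B3LYP-D3(BJ)/def2-SVP in the gas phase.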